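`c1ccc(-[c:4]2[n:2][n:3][n:7](-c3ccoc3)[n:1]2)cc1`

A phenyl group on C4 and a furan ring on N7 stand at the reacting atoms of `c1ccc(-[c:4]2[n:2][n:3][n:7](-c3ccoc3)[n:1]2)cc1>>c1ccc([C:4]#[N+:1][N-:7]c2ccoc2)cc1.[N:2]#[N:3]`. As drawn, from left to right, this step is a loss of dinitrogen from a 2-substituted tetrazole to a nitrile imine. The reactant, `c1ccc(-[c:4]2[n:2][n:3][n:7](-c3ccoc3)[n:1]2)cc1`, is a neutral molecule built on a five-membered ring of one carbon and four nitrogen atoms. Its furan ring is attached through a carbon that has no bond to the furan oxygen, and its phenyl group carries no further substituent. Two bonds of the five-membered ring break: C4-N2 and N7-N3. The product side has no new bond between atoms that were apart, since every pair bonded there is already bonded in the reactant. With both bonds gone, the ring is open at two places and its five atoms separate into a pair and a chain of three. The pair is N2 and N3, bonded to each other on both sides of the arrow, and it makes up the dinitrogen molecule `[N:2]#[N:3]`, in which N3-N2 is drawn as a triple bond. The chain of three, C4, N1 and N7, is the backbone of the other product, `[C:4](#[N+:1][N-:7]c1ccoc1)c1ccccc1`, an open-chain molecule with a ring at each end. In that product C4-N1 is drawn as a triple bond. N1 bears a positive formal charge and N7 a negative formal charge, and the molecule as a whole is neutral. Everything here is at B3LYP-D3(BJ)/def2-SVP in the gas phase, the geometries and harmonic frequencies too; each reaction energy is the difference between the separate, relaxed molecules of the two sides: what the product side has, less what the reactant side has; throughout this class one molecule becomes two. This step has an electronic reaction energy of 22.3 kcal/mol; with zero-point energy it stands at 17.1 kcal/mol: a correction of -5.2 kcal/mol. The correction is a change in zero-point energy, the energy that every vibration keeps even at absolute zero: two molecules made from one have fewer vibrations together than the one had. Whatever the class, over 8,144 computed steps in which one molecule becomes two, the largest with 24 non-hydrogen atoms, the correction has a median of -3.8 kcal/mol, and four in five lie between -5.0 kcal/mol and -2.4 kcal/mol; a step of an unknown class can go by this: take 3.8 kcal/mol off its electronic reaction energy, give or take 1.4 kcal/mol. In this class by itself 274 steps are counted: a median correction of -5.2 kcal/mol, with four in five from -5.4 kcal/mol to -4.8 kcal/mol; the step told here stands inside that range. To estimate the reaction energy with zero-point energy of a further step of this class, take 5.2 kcal/mol off its electronic reaction energy and allow 0.4 kcal/mol, as far as that range reaches from the median; it is the correction's spread that the margin measures: how accurate the reaction energy is at this level is another matter. For this step the count of molecules alone leads to 18.5 kcal/mol, the calculation to 17.1 kcal/mol: a gap of 1.4 kcal/mol, inside the count's margin of 1.4 kcal/mol. With the class's median, 22.3 kcal/mol less 5.2 kcal/mol, the estimate for this step, 17.1 kcal/mol, meets the computed value to the tenth; the nearer estimate is the class's.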